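`C[O:5][N:9]=O.N[CH:2]=[O:7]`

Let us begin with what has to change on the board. Two bonds form, O5-C2 and N9-O7, one bond breaks, O5-N9, and C2-O7 drops to a single bond. We draw `C[O:5][N:9]=O` beside `N[CH:2]=[O:7]` and follow the atoms. O5 carries its methyl group throughout and trades N9 for C2. N9 keeps its terminal oxygen and takes up O7. C2 starts with the amino group, a hydrogen and a double bond to O7. In the product `C[O:5][CH:2](N)[O:7][N:9]=O` it carries four single bonds, to the amino group, the hydrogen, O5 and O7.

At the saddle point the reacting atoms form a ring of four atoms. We take that saddle point and the minima on both sides as optimised at B3LYP-D3(BJ)/def2-SVP, and every other level is a single point on those geometries.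

Now we have two questions for the board. How high is the barrier at the geometry's own level, and how far does the number differ at the other levels?

We need one convention before any energy: barriers are counted from the separated molecules; unless something else is named they are given in electronic energy, in the gas phase, at B3LYP-D3(BJ)/def2-SVP.

We take the dispersion term to begin with: at B3LYP-D3(BJ)/def2-SVP, in electronic energy, the D3(BJ) dispersion term lowers the barrier, counted from the separated molecules, by 4.1 kcal/mol. Next comes the other functional and basis set on our list: going from B3LYP-D3(BJ)/def2-SVP to M06-2X/def2-TZVP//B3LYP-D3(BJ)/def2-SVP, in electronic energy in the gas phase, raises the barrier, counted from the separated molecules, by 9.0 kcal/mol.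

And the barriers themselves, level by level? Keeping the structures of the saddle point and of the minima on both sides as B3LYP-D3(BJ)/def2-SVP gave them, the barrier in electronic energy above the separated molecules in the gas phase is 29.8 kcal/mol at B3LYP-D3(BJ)/def2-SVP, 33.9 kcal/mol at B3LYP/def2-SVP and 38.7 kcal/mol at M06-2X/def2-TZVP.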